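How far off was the forecast for this step, made from the structures alone, on its barrier and its two changing bonds?

Begin with what the forecaster could see: the structures, the bonds that change, the level, the medium and the question asked. It saw none of the calculation's numbers. The step as drawn is `[Cl:2][c:4]1c(C)cc(N2CC[C@@H]3CN[C@@H]3C2)cn1.[c:8]1([O-:1])ccc(cc1)F>>N1(CC[C@H]2[C@@H](C1)NC2)c1cn[c:4]([O:1][c:8]2ccc(F)cc2)c(c1)C.[Cl-:2]`. As drawn, the step is an attack of an anion at an aromatic carbon that bears a halogen. In the substrate C4 bears Cl2, and in the 4-fluorophenoxide O1 carries the negative charge. The bond C4-O1 forms and C4-Cl2 breaks.

The forecaster reasoned that the ring nitrogen beside C4 would take up the negative charge building in the ring. The forecaster judged that the saturated bicyclic amino group para to C4 would push electron density into the positions that must accept it. The forecaster thought the methyl group next to C4 would add slight donation. The forecaster expected a modest nucleophile because the phenoxide charge would be spread into its ring. The forecaster reasoned that the anion would bind to the amine hydrogen and that much of this binding would be lost at the transition state. The forecaster concluded that this loss and the deactivated ring would both raise the barrier. The carbon-chlorine bond should be stretched noticeably at the transition state. The forecaster argued that a weak nucleophile on a deactivated ring would need close approach before chloride could leave. The forming carbon-oxygen bond should therefore be well advanced but long.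

Now for the calculation. Both geometries and energies were obtained with OrbMol v2 (a neural network potential). Values are gas-phase free energy (1 atm, 298 K, low modes after Grimme), measured from the complex of both partners. For this step the computation yields a 33.5 kcal/mol barrier. The blind guess of 27.0 kcal/mol for the barrier proved 6.5 kcal/mol too low. The step also has a reaction energy of -13.5 kcal/mol, from the first minimum to the last, where the products remain together as one complex. A single arrangement and conformer of the partners was followed, and a lower one is not ruled out.

Next, the bonds themselves. Wiberg bond orders and charges stem from GFN2-xTB. The bonds to O1 show a C4-O1 bond order of 0.60 in the transition state and a C8-O1 bond order of 1.14. The product has C4-O1 of length 1.39 Å at the product end, and the saddle point has C4-O1 at 1.67 Å in the transition structure. The guess of 1.82 Å for C4-O1 lay 0.15 Å too long.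

Turn to the leaving chlorine. The bond to it shows a C4-Cl2 bond order of 0.81. The reactant has C4-Cl2 measuring 1.76 Å at the reactant end, and the saddle point has C4-Cl2 of length 1.86 Å in the transition state. The guess of 2.10 Å for C4-Cl2 was 0.24 Å too long. The potential approximates ωB97M-V with def2-TZVPD. To match DFT on similar steps, the energy of the saddle point was lowered by three tenths of a kcal/mol.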